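At the reactant end of the path, before any bond has started to change, two separate molecules stand apart: `C[c:8]1[n:4][n:7][cH:1][n:5][n:6]1` and `CS(=O)(=O)/[CH:10]=[CH:9]/C`. The reaction as drawn is `C[c:8]1[n:4][n:7][cH:1][n:5][n:6]1.CS(=O)(=O)/[CH:10]=[CH:9]/C>>CS(=O)(=O)[C@@H:10]1[C@:8]2(C)[N:4]=[N:7][C@@H:1]([N:5]=[N:6]2)[C@H:9]1C`. As drawn, from left to right, this step is a Diels-Alder reaction of an azine with an alkene.

The azine is a six-membered ring of four nitrogen atoms and two carbon atoms, which reads C8, N4, N7, C1, N5, N6 going round the ring. The two carbon atoms stand opposite each other, and each has two ring nitrogens as neighbours: C8 is bonded to N4 and N6, and C1 is bonded to N7 and N5. The nitrogens lie in two adjacent pairs, N4 with N7 and N5 with N6. C8 carries a methyl group, and C1 carries a hydrogen atom.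

The alkene is an open chain with its double bond between C10 and C9. C10 carries a methylsulfonyl group, attached through sulfur, and a hydrogen atom. C9 carries a methyl group and a hydrogen atom. As drawn, the methylsulfonyl group and the methyl group lie trans across the double bond.

The labels pair the atoms: C8, with its methyl group, meets C10, with its methylsulfonyl group, and C1, with its hydrogen atom, meets C9, with its methyl group. Two bonds form, C8-C10 and C1-C9, and no bond breaks. C10-C9 drops to a single bond. C8-N4, C8-N6, N5-C1 and N7-C1 each drop to a single bond. N4-N7 and N6-N5 each rise to a double bond.

The product is `C[C@@H:9]1[C@H:1]2[N:7]=[N:4][C@:8](C)([N:6]=[N:5]2)[C@H:10]1S(C)(=O)=O`, a bicyclic molecule that keeps all four nitrogen atoms. C8 and C1 are its bridgeheads, linked by three bridges of two atoms each: N4 and N7, N6 and N5, and C10 and C9. Each pair of bridges makes a six-membered ring with the bridgeheads. C8 now bears its methyl group, N4, N6 and C10; C1 bears its hydrogen atom, N7, N5 and C9. C10 keeps its methylsulfonyl group and C9 its methyl group, and all four of these carbon atoms are drawn as stereocentres.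

Counted from the complex of the two partners, the energies are electronic, at B3LYP-D3(BJ)/def2-SVP in the gas phase; how far a bond has come is measured by the share made of its change in Wiberg bond order from end to end of the path. 21.7 kcal/mol is the barrier, -13.9 kcal/mol the reaction energy. The saddle point in numbers: C8-C10 2.20 Å (bond order 0.35) and C1-C9 2.14 Å (bond order 0.36). 39%: so far, on the mean, the two forming bonds have come at the saddle point; over 210 steps of the class, computed alike, the median is 42%, and the middle eight tenths run from 39% to 44%: this step lies at the lower edge of that span, within a point of its end. These steps split at their median reaction energy, -7.0 kcal/mol: the more downhill half has its saddle points at a median of 41%, the other half at 43%: in this class the bonds have come less far at the saddle points of the more downhill steps; this step is of the more downhill half. The 87 classes computed alike, cut in three by their median reaction energies: in the most downhill third (-107.9 kcal/mol to -31.5 kcal/mol) the classes' saddle points lie at a median of 27%, in the middle third at 39%, in the third at the uphill end (-9.5 kcal/mol to +39.7 kcal/mol) at 51%; this step's class, at -7.0 kcal/mol, is of the last third; for related steps textbooks know this direction, the more downhill the earlier the saddle point, as the Hammond postulate. A next step of this step's class has 3 points to allow for around the class's median: eight of ten or more of its steps keep within that; less far the more downhill that next step is. At the more reliable ωB97M-V/def2-TZVP the median reaction energy for this step's class would be about -13 kcal/mol in place of -7.0 kcal/mol.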